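Let us put the reactant `O=[C:2](O)[O:3][C:6]1(O)C(O)[NH:9]1` on the board and read what hangs on the reacting atoms. C6 is a ring carbon of a three-membered ring, joined there to N9 and to a carbon that bears a hydroxyl group. C6 carries a hydroxyl group of its own and the oxygen O3. Through O3 it is tied to C2, and C2 has a carbonyl oxygen and a hydroxyl group besides. N9 keeps its hydrogen. Now the product, `O=[C:2](O)[NH:9]C(O)[C:6](O)=[O:3]`. There N9 sits on C2, and C6 has become the carbon of a carboxylic acid group. We read the changes off the two drawings: N9-C2 forms, C2-O3 breaks, N9-C6 breaks, and C6-O3 rises to a double bond. The reacting atoms N9, C6, O3 and C2 make a ring of four atoms at the transition state.

What would somebody say who had only these drawings? The forecaster reasoned that the lone pair of N9 would attack C2 at the outset, so that N9-C2 would change before N9-C6. It thought that the electrons left on O3 would then push into C6 and expel N9. The forecaster pictured an attack phase on the ascent and a fragmentation phase on the descent, so the path should run in two stages through a single saddle. For the barrier the forecaster argued that a nitrogen tied into a small ring would have to reach a carbon whose electrophilicity it judged muted by its two oxygen substituents, within a cramped cyclic arrangement. It thought that the opening of the small ring and the new carbonyl at C6 would pay back part of that cost. The forecaster judged that the attack would be advanced and the ring bond hardly stretched at the saddle, so the transition state should be central.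

Now we walk the path from the reactant end. We write two conventions on the board: the level is B3LYP-D3(BJ)/def2-SVP in the gas phase and the energies are given in electronic energy, unless something else is named; a barrier is counted from the minimum at the reactant end of the path; and the bond orders are of Wiberg's kind, in the IAO basis. We stop at one place on the climb and look at the distance between N9 and C2 and at the two bonds that are to go: at 26% of the stretch of the path in which the bonds change the electronic energy at B3LYP-D3(BJ)/def2-SVP in the gas phase is 19.6 kcal/mol above the minimum at the reactant end of the path, with N9-C2 at 2.12 Å (bond order 0.12), C2-O3 at 1.40 Å (0.92), N9-C6 at 1.46 Å (0.92).

Next we want the top of the climb. The calculation finds a 37.4 kcal/mol barrier in electronic energy above the minimum at the reactant end of the path at B3LYP-D3(BJ)/def2-SVP in the gas phase. Beside it, on the same geometries, stands a 35.7 kcal/mol barrier in electronic energy above the minimum at the reactant end of the path at ωB97M-V/def2-TZVP//B3LYP-D3(BJ)/def2-SVP in the gas phase. On the height, the blind forecast of 29.0 kcal/mol for the barrier in electronic energy above the minimum at the reactant end of the path at B3LYP-D3(BJ)/def2-SVP in the gas phase lies 8.4 kcal/mol under the calculated value. As to where the saddle lies, the blind forecast that the transition state would be central holds: judged by how far the bond changes have come, the transition state is central.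

How do the two breaking bonds behave relative to each other? In the computed bond orders, along the path C2-O3 and N9-C6 change together. Concerning the sequence of the nitrogen's two bonds, the blind forecast that N9-C2 would change before N9-C6 along the path stays open: the calculation does not settle it. The forecast that the path would run in two stages does not hold: the path runs in one stage.

What remains is the product end, where we look at the same three distances once again: at 100% of the stretch of the path in which the bonds change the electronic energy at B3LYP-D3(BJ)/def2-SVP in the gas phase is 18.8 kcal/mol below the minimum at the reactant end of the path, with N9-C2 at 1.43 Å (bond order 0.98), C2-O3 at 2.42 Å (0.03), N9-C6 at 2.24 Å (0.03).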